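The forecaster could see the structures, the bonds that change, the level and the medium; it could see no number of the calculation. The step as drawn runs `N#Cc1ccc([C@@:5]2(C(F)(F)F)[CH2:8][C:6](=O)[O:3]2)cc1>>N#Cc1ccc([C:5](C(F)(F)F)=[O:3])cc1.O=[C:6]=[CH2:8]`. The reactant carries a four-membered ring. Its ring atoms are C5, C8, C6 and O3. C5 carries the trifluoromethyl group and the cyano-substituted aryl ring, C8 is a methylene carbon, and C6 bears the carbonyl oxygen outside the ring. Two bonds break, C8-C5 and O3-C6, and they are opposite sides of the ring. C5-O3 rises to a double bond in the ketone, and C8-C6 rises to a double bond in the ketene. As drawn, from left to right, this step is a [2+2] cycloreversion of a beta-lactone to a ketene and a carbonyl compound.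

From these structures one would expect the two ring bonds to stretch unevenly, with the partial charges deciding which of them would run ahead. The forecaster reasoned that stretching C8-C5 would place positive character on C5 and negative character on C8. That positive character should be shared with O3 and the aryl ring. The forecaster thought that the trifluoromethyl group and the cyano-substituted aryl ring would blunt this stabilization, but that the lone pair on O3 would still make C8-C5 the lead bond. Stretching O3-C6 at the head would instead create an alkoxide on O3 beside an acylium-like C6, and the forecaster judged this less favorable. So the forecaster expected C8-C5 to be much more broken than O3-C6 at the transition state. The forecaster reasoned that the barrier would reflect two strong sigma bonds sacrificed for a ketene of only moderate stability. The forecaster concluded that one bond far along and the other just lengthening would make a central geometry overall.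

The opening question for the calculation is how high the climb is. Energies are given in electronic energy at ωB97M-V/def2-TZVP//B3LYP-D3(BJ)/def2-SVP in the gas phase, unless something else is named, and a barrier is counted from the reactant at its lowest located minimum. Between the two sides of the step the calculation has a 32.7 kcal/mol reaction energy in electronic energy between the separate, relaxed molecules of the two sides at ωB97M-V/def2-TZVP//B3LYP-D3(BJ)/def2-SVP in the gas phase. Five energy methods are then applied to the same geometries. With the saddle point and the minima on both sides kept as optimised at B3LYP-D3(BJ)/def2-SVP, the barrier in electronic energy above the reactant at its lowest located minimum in the gas phase comes to 52.9 kcal/mol at B3LYP-D3(BJ)/def2-SVP, 52.9 kcal/mol at B3LYP/6-31G(d), 57.4 kcal/mol at M06-2X/6-311+G(d,p), 59.3 kcal/mol at M06-2X/6-31G(d) and 57.7 kcal/mol at ωB97M-V/def2-TZVP. The blind forecast of 46.0 kcal/mol for the barrier in electronic energy above the reactant at its lowest located minimum at ωB97M-V/def2-TZVP//B3LYP-D3(BJ)/def2-SVP in the gas phase lies 11.7 kcal/mol under the calculated value.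

A continuum medium is a separate matter, and the calculation tries four of them. With acetonitrile as the medium, going from the gas phase to a conductor-like polarizable continuum model of acetonitrile at B3LYP-D3(BJ)/def2-SVP, in electronic energy, raises the barrier, counted from the reactant at its lowest located minimum, by 2.2 kcal/mol. Under the second model of that solvent, going from the gas phase to the SMD (solvation model based on density) continuum model of acetonitrile at B3LYP-D3(BJ)/def2-SVP, in electronic energy, raises the barrier, counted from the reactant at its lowest located minimum, by 2.9 kcal/mol. With toluene as the medium, going from the gas phase to a conductor-like polarizable continuum model of toluene at B3LYP-D3(BJ)/def2-SVP, in electronic energy, raises the barrier, counted from the reactant at its lowest located minimum, by 1.2 kcal/mol. Under the second model of toluene, going from the gas phase to the SMD (solvation model based on density) continuum model of toluene at B3LYP-D3(BJ)/def2-SVP, in electronic energy, raises the barrier, counted from the reactant at its lowest located minimum, by 1.5 kcal/mol.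

Next comes the geometry of the saddle point. The path has a single stage. The transition state on it has a single imaginary frequency of 564i cm-1. Two bonds carry that mode: C8-C5 makes up 39% of the stretching of the two breaking bonds in the imaginary mode, and O3-C6 makes up 61% of the stretching of the two breaking bonds in the imaginary mode.

Take C8-C5 in the ring. The reactant structure has C8-C5 at 1.55 Å at the reactant end of the path, and the optimised saddle point has C8-C5 at 2.14 Å at the transition state. The forecast of 2.15 Å for C8-C5 is 0.01 Å longer than the calculated value and counts as a hit. The same comparison for O3-C6 starts from O3-C6 at 1.38 Å at the reactant end of the path and arrives at O3-C6 at 1.89 Å at the transition state. The forecast of 1.75 Å for O3-C6 is 0.14 Å shorter than the calculated value and counts as a hit.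

Lengths are one measure of these bonds, and bond orders are another. Bond orders are Wiberg bond orders in the IAO basis and charges are IAO charges, at B3LYP-D3(BJ)/def2-SVP. The bond order of C8-C5 at the transition state, 0.39, and that of O3-C6, 0.36, are about the same. On the other two ring bonds, the optimised structure shows C8-C6 with a bond order of 1.33 at the transition state and C5-O3 with a bond order of 1.34. How far have the two breaking bonds come? C8-C5 stands at 61% of its change in bond order, and O3-C6 stands at 65% of its change in bond order. The two breaking bonds have made 63% of their change in bond order on average, and the calculation has a synchronicity of 0.97 at the transition state. The forecast that C8-C5 would be much more broken than O3-C6 does not hold: the two bonds are more evenly broken than expected. Now the look of the transition state as a whole. The blind forecast that the transition state would be central does not hold: this is a late transition state.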